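Here is the drawing, class, and it is all you get: `CC[c:4]1o[cH:1][cH:2][cH:3]1.C1COC([CH:8]=[O:5])O1>>CC[C@@:4]12O[C@@H:1]([CH:2]=[CH:3]1)[O:5][C@H:8]2C1OCCO1`. The forecaster reasoned that the five-membered ring with the ethyl group would be a reluctant reactant, since the step would have to spend the stabilization of that ring. As drawn, from left to right, this step is a hetero-Diels-Alder reaction of a diene with a heterodienophile. Partner A is `CC[c:4]1[cH:3][cH:2][cH:1]o1`, which bears C1, C2, C3 and C4, and partner B is `[O:5]=[CH:8]C1OCCO1`, which bears O5 and C8.

Before any number, read the drawing with me. What has to happen to the bonds? Two bonds form, C4-C8 and C1-O5. C8-O5 drops to a single bond. C4-C3 and C2-C1 each drop to a single bond, and C3-C2 rises to a double bond. Follow the atoms round and you see that C4, C3, C2, C1, O5 and C8 make a new ring of six atoms in the product. C4 and C1 are both bonded to the old ring oxygen, which becomes a bridge. The ethyl group stands on C4, and C8 carries the ring with two oxygens.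

What would the forecaster make of the aldehyde? It reasoned that the aldehyde would be a weak partner, since its ring substituent would withdraw only mildly by induction and offer no conjugation. The forecaster concluded that nothing would narrow the gap between the partners, so it expected a barrier above what an activated partner would face.

And the two new bonds? The forecaster reasoned that the ethyl group would raise the electron density at C4 and would stabilize positive charge there, though the first claim is probably mistaken, since an alkyl group on C4 mainly enriches C3 and C1. It expected C8 to be the electrophilic end, so the bond from C4 to C8 should be well developed at the transition state. The carbonyl oxygen should be a poor partner for C1, so that bond should stay clearly longer.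

Where on the path should the saddle point lie? The forecaster judged that the energy balance of the step would be close to even. It reasoned that the loss of ring stabilization would come largely before bonding paid off. It concluded that the transition state should be central.

Now you may open the calculation. Unless something else is named, an energy here is an electronic energy at ωB97M-V/def2-TZVP on geometries from B3LYP-D3(BJ)/def2-SVP in the gas phase and a barrier is counted from the separated molecules. What does it cost to bring the two molecules into shape, and what comes back? The 29.9 kcal/mol of electronic energy to distort partner A, the 19.7 kcal/mol of electronic energy to distort partner B and the electronic interaction energy of -34.4 kcal/mol between them add up to the barrier of 15.2 kcal/mol in electronic energy above the separated molecules at B3LYP-D3(BJ)/def2-SVP in the gas phase. How high is the climb across the methods? The barrier in electronic energy above the separated molecules in the gas phase, always with the saddle point and the minima on both sides as optimised at B3LYP-D3(BJ)/def2-SVP, comes to 15.2 kcal/mol at B3LYP-D3(BJ)/def2-SVP, 23.8 kcal/mol at B3LYP/6-31G(d), 14.8 kcal/mol at B3LYP-D3(BJ)/6-31G(d), 17.6 kcal/mol at M06-2X/6-311+G(d,p) and 18.0 kcal/mol at ωB97M-V/def2-TZVP. The blind forecast of 28.0 kcal/mol for the barrier in electronic energy above the separated molecules at ωB97M-V/def2-TZVP//B3LYP-D3(BJ)/def2-SVP in the gas phase proved 10.0 kcal/mol too high.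

Turn next to the geometry, and take the finished bonds as your yardstick: the path ends with C4-C8 at 1.57 Å at the product end of the path and C1-O5 at 1.46 Å. Now go back to the saddle point, where the optimised structure has C4-C8 at 1.83 Å at the transition state. The forecast of 2.05 Å for C4-C8 proved 0.22 Å too long. The bond to oxygen comes next, with C1-O5 at 2.06 Å. The forecast of 2.35 Å for C1-O5 proved 0.29 Å too long.

How far have the bonds come? The bond orders are of Wiberg's kind, in the IAO basis and the charges are IAO charges, at B3LYP-D3(BJ)/def2-SVP. The saddle point shows C4-C8 with a bond order of 0.61 at the transition state and C1-O5 with a bond order of 0.34. The old ring shows C3-C2 with a bond order of 1.61, C4-C3 with a bond order of 1.16 and C2-C1 with a bond order of 1.26, and the carbonyl shows C8-O5 with a bond order of 1.32. C4-C8 has made 65% of its change in bond order, and C1-O5 has made 38% of its change in bond order. On average the two forming bonds stand at 52% of their change in bond order. The blind forecast that the transition state would be central holds: this is a central transition state.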